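How far apart do two calculations on one set of geometries put the barrier of this step, and what should I allow for on the next step of its kind?

Look at what sits on the reacting atoms in the reaction as drawn: `C[C:1](=O)[OH:6].C=[C:3]=[CH:4]C>>C=[C:3]([OH:6])[CH:4](C)[C:1](C)=O`. What changes in this step is this: a carbon-carbon bond forms, a carbon-oxygen bond forms, a carbon-oxygen bond breaks and a carbon-carbon double bond becomes a single bond; the class of this step holds steps that start from two molecules, taken from a public data set and computed anew, that share one pattern of such changes with it. The sorting looks at the changing bonds and at which of them share an atom, at nothing beyond in the molecules; the members hold up to 10 non-hydrogen atoms.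

On the left stands acetic acid, whose carbonyl carbon C1 carries a methyl group, a doubly bonded oxygen and the hydroxyl oxygen O6. Its partner is an allene with one methyl substituent. The central carbon C3 holds no hydrogen and is double-bonded to a methylene end on one side and to C4 on the other, and C4 carries one hydrogen and the methyl group. Two bonds form and one breaks. The C1-O6 bond breaks, the new C1-C4 bond forms, the new O6-C3 bond forms, and C4-C3 drops to a single bond. At the saddle point, the reacting atoms C1, O6, C3 and C4 form a ring of four atoms. The product is an enol that is also a ketone: C3 now bears the hydroxyl group, C4 now bears the acetyl group, and C1 is now a ketone carbon.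

Barriers from the separated molecules, in electronic energy, in the gas phase, on geometries optimised at B3LYP-D3(BJ)/def2-SVP. The barrier of this step: 59.8 kcal/mol at B3LYP/def2-SVP; 53.1 kcal/mol at B3LYP-D3(BJ)/def2-SVP; the move, -6.7 kcal/mol. Over 179 steps of the class, computed alike, that change has a median of -6.4 kcal/mol; its middle eight tenths run from -8.1 kcal/mol to -5.2 kcal/mol: this step lies inside that span. For a next step computed alike expect the barrier at B3LYP-D3(BJ)/def2-SVP within 1.7 kcal/mol of its barrier at B3LYP/def2-SVP plus the class's median: of the steps counted, eight of ten or more bear that out. Taken as it is, this step's barrier at B3LYP/def2-SVP misses the one at B3LYP-D3(BJ)/def2-SVP by 6.7 kcal/mol; adding the median gives 53.4 kcal/mol and leaves 0.3 kcal/mol: within the allowance. This step is one of the 179 steps counted.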